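The bonds that have to be made and broken carry their atom labels in the reaction as drawn: `O=[C:4]([N:1]=[N+:8]=[N-:7])[c:6]1cccc(Cl)c1>>[N:7]#[N:8].O=[C:4]=[N:1][c:6]1cccc(Cl)c1`. As drawn, from left to right, this step is a Curtius rearrangement. The one reactant is an acyl azide built on a chlorinated benzene ring. The ring carbon C6 bears the carbonyl carbon C4, and C4 has three partners: C6, a doubly bonded oxygen, and N1 of the azide group. The chlorine stands on a ring carbon meta to C6, with one unlabelled ring carbon between the two. N1 is joined to C4 by a single bond and to N8 by a double bond. N8 is the middle atom of the three-nitrogen chain and carries the formal positive charge; N7, at its end, carries the formal negative charge, and N8-N7 is drawn as a double bond. Across the step, C6-N1 forms, while C6-C4 and N1-N8 break. C4-N1 rises to a double bond, and N8-N7, double in the azide, is a triple bond in the dinitrogen that N7 and N8 make up as a separate neutral molecule. The other product is an aryl isocyanate: C4 now bears two double bonds, one to oxygen and one to N1, and no carbon partner, and N1 is bonded directly to the ring. The carbon-oxygen bond and the carbon-chlorine bond are absent from the list of bonds that change, and neither product has a formal charge. Electronic energies in the gas phase, barriers from the reactant at its lowest located minimum; both levels on geometries from B3LYP-D3(BJ)/def2-SVP. This step's barrier is 41.1 kcal/mol at B3LYP-D3(BJ)/def2-SVP and 32.0 kcal/mol at ωB97M-V/def2-TZVP: it moves by -9.1 kcal/mol. In its class, 203 steps computed alike, the same change comes to -8.0 kcal/mol in the median and to between -9.1 kcal/mol and -7.2 kcal/mol in eight of ten: this step lies at the lower edge of that span. The barrier at B3LYP-D3(BJ)/def2-SVP with the class's median added came within 1.1 kcal/mol of the barrier at ωB97M-V/def2-TZVP in eight of ten or more of these steps: allow for as much on a next step of the class. For this step too the sum came within the allowance: 33.1 kcal/mol, 1.1 kcal/mol from its barrier at ωB97M-V/def2-TZVP.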